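All four paths in this case start from the same two molecules, `Brc1ccoc1` and `O=CC1CC1`, and all four join them across the same six atoms. In labelled form the five-membered ring is `Br[c:3]1[cH:9][cH:8]o[cH:6]1`, with the bromine on C3, and the aldehyde is `C1CC1[CH:7]=[O:2]`, with the cyclopropyl group on C7. Whichever path is taken up, C3-C9 rises to a double bond, while C8-C9, C3-C6 and C7-O2 each drop to a single bond. The ring oxygen keeps its two bonds and ends up bridging C6 and C8. At every transition state the reacting atoms C3, C9, C8, C7, O2 and C6 form a ring of six atoms.

The fork concerns the orientation of the aldehyde. C6 is the ring carbon next to C3, the bromine-bearing carbon, and C8 is the ring carbon next to C9. On the two para paths, C8-C7 and C6-O2 form, as in `Br[c:3]1[cH:9][cH:8]o[cH:6]1.C1CC1[CH:7]=[O:2]>>Br[C:3]1=[CH:9][C@H:8]2O[C@@H:6]1[O:2][C@@H:7]2C1CC1`. On the two meta paths, C6-C7 and C8-O2 form. Each pair of new bonds then goes by two names, exo and endo, and the drawn products differ in configuration. The exo para path leads to `BrC1=C[C@H]2O[C@@H]1O[C@@H]2C1CC1`, the exo meta path to `BrC1=C[C@H]2O[C@@H]1[C@H](C1CC1)O2`, the endo meta path to `BrC1=C[C@@H]2O[C@H]1[C@H](C1CC1)O2` and the endo para path to `BrC1=C[C@@H]2O[C@H]1O[C@@H]2C1CC1`. How far have the new bonds come at each transition state? How high is each barrier? Do para and meta, or exo and endo, separate the paths?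

Bond lengths and bond orders describe the saddle points, and the bond orders are of Wiberg's kind, in the IAO basis, at B3LYP-D3(BJ)/def2-SVP. The exo para saddle point shows lengths of 1.90 Å for C8-C7 and 1.97 Å for C6-O2 at the transition state of the exo para path. On average the two forming bonds stand at 51% of their change in bond order, with a synchronicity of 0.82 at the transition state of the exo para path. The optimised exo meta structure has lengths of 1.86 Å for C6-C7 and 2.00 Å for C8-O2 at the transition state of the exo meta path. On average the two forming bonds stand at 52% of their change in bond order, with a synchronicity of 0.78 at the transition state of the exo meta path. The endo meta saddle point shows lengths of 1.88 Å for C6-C7 and 1.98 Å for C8-O2 at the transition state of the endo meta path. On average the two forming bonds stand at 52% of their change in bond order, with a synchronicity of 0.81 at the transition state of the endo meta path. The endo para structure has lengths of 1.90 Å for C8-C7 and 1.96 Å for C6-O2 at the transition state of the endo para path. On average the two forming bonds stand at 51% of their change in bond order, with a synchronicity of 0.83 at the transition state of the endo para path.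

Now the energies. What follows is electronic energy at ωB97M-V/def2-TZVP on geometries from B3LYP-D3(BJ)/def2-SVP in the gas phase wherever nothing else is named, with each barrier counted from the separated molecules. The four paths then line up, in rising order of the barrier in electronic energy above the separated molecules at ωB97M-V/def2-TZVP//B3LYP-D3(BJ)/def2-SVP in the gas phase: the endo meta path, 26.5 kcal/mol, and the exo meta path, 26.5 kcal/mol, about the same; the endo para path, 27.9 kcal/mol, and the exo para path, 28.2 kcal/mol, about the same. How do the two meta paths stand to each other? In the calculation, the barrier in electronic energy above the separated molecules at ωB97M-V/def2-TZVP//B3LYP-D3(BJ)/def2-SVP in the gas phase of the exo meta path and that of the endo meta path lie 0.0 kcal/mol apart, which counts as about the same. For this pair, the endo meta path and the exo meta path lie too close to name a winner. What separates para from meta under the endo name? Here the barrier in electronic energy above the separated molecules at ωB97M-V/def2-TZVP//B3LYP-D3(BJ)/def2-SVP in the gas phase of the endo meta path lies 1.4 kcal/mol below that of the endo para path. Across the names, the barrier in electronic energy above the separated molecules at ωB97M-V/def2-TZVP//B3LYP-D3(BJ)/def2-SVP in the gas phase of the exo para path lies 1.7 kcal/mol above that of the endo meta path. The series as a whole spans a range of 1.7 kcal/mol between the lowest and the highest value of the barrier in electronic energy above the separated molecules at ωB97M-V/def2-TZVP//B3LYP-D3(BJ)/def2-SVP in the gas phase in the series.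

What of the transition states themselves? On the position along the path, the transition state is central in all four paths. Which of the two new bonds has come further on the meta paths? C6-C7 is further along than C8-O2 at the transition state of the exo meta path, and at the transition state of the endo meta path, C6-C7 is further along than C8-O2.

On the product side, in rising order of the reaction energy in electronic energy between the separate, relaxed molecules of the two sides at ωB97M-V/def2-TZVP//B3LYP-D3(BJ)/def2-SVP in the gas phase: the endo meta path, 2.3 kcal/mol, and the exo meta path, 2.3 kcal/mol, and the endo para path, 2.5 kcal/mol, and the exo para path, 2.7 kcal/mol, about the same. The geometry calculation carries barriers of its own. One is a barrier of 25.4 kcal/mol in electronic energy above the separated molecules at B3LYP-D3(BJ)/def2-SVP in the gas phase on the endo meta path. Another is a barrier of 25.6 kcal/mol in electronic energy above the separated molecules at B3LYP-D3(BJ)/def2-SVP in the gas phase on the exo meta path.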